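Read the drawing first, 3-chlorophenyl member: `C[C:8](=O)[O:7]/[CH:5]=[CH:1]\[CH:4]=[N:6]\c1cccc(Cl)c1`. C8 is the acetyl carbon, bound to O7, and O7 sits on C5. From C5 the chain runs through C1 to C4, and C4 is the imine carbon, double-bonded to N6. N6 carries the 3-chlorophenyl ring, with the chlorine meta to the attachment point. The other member is `C[C:8](=O)[O:7]/[CH:5]=[CH:1]\[CH:4]=[N:6]\C1OCCO1`: same chain, same acetyl group, and a 1,3-dioxolan-2-yl ring on N6. That ring has five members, two of them oxygens, one on each side of the attachment carbon. The one change sits directly on N6, an atom that gains a bond.

The step, as drawn for the first member: `C[C:8](=O)[O:7]/[CH:5]=[CH:1]\[CH:4]=[N:6]\c1cccc(Cl)c1>>C[C:8](=O)[N:6](c1cccc(Cl)c1)/[CH:4]=[CH:1]\[CH:5]=[O:7]`. N6-C8 forms and O7-C8 breaks, moving the acetyl group from oxygen to nitrogen. C4-C1 rises to a double bond and C5-O7 rises to a double bond, while N6-C4 drops to a single bond and C1-C5 drops to a single bond. In the product N6 carries the acetyl group and C5 ends as an aldehyde carbon.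

The forecaster reasoned that the aryl ring would conjugate with the imine and lower the reactant. It reasoned that the ring and its chlorine would pull density off N6 and make it a weaker nucleophile. The acetal carbon of the other member was thought to withdraw by induction, but it would bring no conjugation and would keep the lone pair localized. The forecaster argued that such a lone pair would suit the attack on C8. The forecaster concluded that the 1,3-dioxolan-2-yl member should have the lower barrier, and it guessed a size for the gap.

Energies are given in electronic energy at ωB97M-V/def2-TZVP//B3LYP-D3(BJ)/def2-SVP in the gas phase, unless something else is named, and a barrier is counted from the reactant at its lowest located minimum. The blind forecast that the 1,3-dioxolan-2-yl member would have the lower barrier holds: the barrier in electronic energy above the reactant at its lowest located minimum at ωB97M-V/def2-TZVP//B3LYP-D3(BJ)/def2-SVP in the gas phase for the 3-chlorophenyl member, 16.2 kcal/mol, is higher than that for the 1,3-dioxolan-2-yl member, 14.9 kcal/mol. In the calculation, the barrier in electronic energy above the reactant at its lowest located minimum at ωB97M-V/def2-TZVP//B3LYP-D3(BJ)/def2-SVP in the gas phase of the 1,3-dioxolan-2-yl member lies 1.3 kcal/mol below that of the 3-chlorophenyl member. On the size of that gap, the blind forecast of 2.0 kcal/mol for the gap by which the 1,3-dioxolan-2-yl member would lie below the other, both barriers taken in electronic energy above the reactant at its lowest located minimum at ωB97M-V/def2-TZVP//B3LYP-D3(BJ)/def2-SVP in the gas phase, came out 0.7 kcal/mol too large, which counts as a hit.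

Now the two transition states. By bond order is meant the Wiberg bond order in the IAO basis, by charge the IAO charge, at B3LYP-D3(BJ)/def2-SVP. The changed group stands on N6, the atom that takes up C8. The question to start with is the nitrogen end of N6-C8. At that atom, the charge on N6 at the transition state of the 3-chlorophenyl member, -0.18 e, is more positive than that at the transition state of the 1,3-dioxolan-2-yl member, -0.25 e. For the two bonds and the other end of the shift, the two members are about the same in the mean share of their change in bond order that the two forming and breaking bonds have made, the charge on O7, the charge on C8 and the synchronicity, all at the transition state. On position along the path, the transition state is central in both members.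

Where the step ends: the products are `CC(=O)N(/C=C\C=O)c1cccc(Cl)c1` and `CC(=O)N(/C=C\C=O)C1OCCO1`, and the reaction energy in electronic energy between the separate, relaxed molecules of the two sides at ωB97M-V/def2-TZVP//B3LYP-D3(BJ)/def2-SVP in the gas phase for the 1,3-dioxolan-2-yl member, -2.7 kcal/mol, is lower than that for the 3-chlorophenyl member, -0.6 kcal/mol. One more pair of barriers to keep in these notes: the barrier in electronic energy above the reactant at its lowest located minimum at B3LYP-D3(BJ)/def2-SVP in the gas phase for the 3-chlorophenyl member, 13.4 kcal/mol, is higher than that for the 1,3-dioxolan-2-yl member, 10.6 kcal/mol.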